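`FC(F)[C:3]#[N+:8][S-:1].FC(F)(F)/[N:6]=[CH:7]/c1ccccc1`

Two bonds have to be made: C3-N6 and S1-C7. Nothing has to be broken outright in the drawing, and the whole step reads `FC(F)[C:3]#[N+:8][S-:1].FC(F)(F)/[N:6]=[CH:7]/c1ccccc1>>FC(F)[C:3]1=[N:8][S:1][C@@H:7](c2ccccc2)[N:6]1C(F)(F)F`.

As drawn, from left to right, this step is a 1,3-dipolar cycloaddition of a nitrile sulfide to an imine.

Taking the left side apart. One partner is `FC(F)[C:3]#[N+:8][S-:1]`, a chain of three heavy atoms, C3, N8 and S1, with the difluoromethyl group on C3. N8 carries a formal plus charge, S1 carries a formal minus charge, and C3-N8 is drawn as a triple bond. The other partner is `FC(F)(F)/[N:6]=[CH:7]/c1ccccc1`. N6 carries the trifluoromethyl group, C7 carries the phenyl ring and one hydrogen, and N6-C7 is drawn as a double bond.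

So the two ends of the three-atom chain each find a new neighbour: C3 goes to N6, and S1 goes to C7.

On the right stands `FC(F)[C:3]1=[N:8][S:1][C@@H:7](c2ccccc2)[N:6]1C(F)(F)F`, which holds a five-membered ring. Walking round it: C3, N8, S1, C7, N6, and back to C3. N6-C7 drops to a single bond. C3-N8 is drawn double there, and S1 and N8 carry no formal charge. C3 sits between N8 and N6 and keeps the difluoromethyl group. C7 sits between S1 and N6, keeps the phenyl ring and is drawn as a stereocentre.

Now a note on conventions for the numbers. What follows is electronic energy at B3LYP-D3(BJ)/def2-SVP in the gas phase wherever nothing else is named, with each barrier counted from the complex of the two partners. By bond order is meant the Wiberg bond order in the IAO basis.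

Where on the path does the transition state lie? The transition state comes at 32% of the stretch of the path in which the bonds change. C3-N6 and S1-C7 are the bonds to look at here. 32% into the stretch of the path in which the bonds change, the electronic energy at B3LYP-D3(BJ)/def2-SVP in the gas phase stands at 9.0 kcal/mol above the complex of the two partners; C3-N6 is 2.03 Å long (bond order 0.33), S1-C7 is 2.79 Å long (0.24).

How high is it? The calculation gives a barrier in electronic energy above the complex of the two partners at B3LYP-D3(BJ)/def2-SVP in the gas phase that comes to 9.0 kcal/mol. Beside it stands a barrier in electronic energy above the complex of the two partners at ωB97M-V/def2-TZVP//B3LYP-D3(BJ)/def2-SVP in the gas phase that comes to 11.8 kcal/mol.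

Is the transition state early or late by bond order? The two forming bonds have made 28% of their change in bond order at the transition state, on average: by that measure (under 40% early, over 60% late) it is early; where it lies on the way, in per cent of the stretch, is another measure.

The path has a single stage.

How do C3-N6 and S1-C7 stand further on? 99% into the stretch of the path in which the bonds change, the electronic energy at B3LYP-D3(BJ)/def2-SVP in the gas phase stands at 21.4 kcal/mol below the complex of the two partners; C3-N6 is 1.45 Å long (bond order 0.98), S1-C7 is 1.92 Å long (0.88).

At 99% of that stretch the path is not yet at its end: the energy there lies 4.1 kcal/mol above the minimum at the product end of the path. The calculation finds a -25.5 kcal/mol reaction energy in electronic energy between the minima at the two ends of the path at B3LYP-D3(BJ)/def2-SVP in the gas phase. On the same geometries the more reliable ωB97M-V/def2-TZVP gives this step a reaction energy of -34.7 kcal/mol.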